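Student: What changes between the two sides of this step?

Tutor: Take the groups around the reacting atoms as they stand in `C[SiH2:6][CH2:9]/[CH:5]=[CH:3]/F>>C[SiH2:6][C@@H:3](F)[CH:5]=[CH2:9]`. As drawn, from left to right, this step is a 1,3-silyl shift of an allylsilane. On the left stands `C[SiH2:6][CH2:9]/[CH:5]=[CH:3]/F`. Its silicon, Si6, carries a methyl group and two hydrogens and is bonded to the methylene carbon C9. C9 is bonded to C5, and C5 is doubly bonded to C3, the alkene carbon that carries the fluorine and one hydrogen. On the right stands `[CH2:9]=[CH:5][C@H:3](F)[SiH2:6]C`. There C3 is a stereocentre with four different partners: the fluorine, a hydrogen, Si6 and C5. C9 has become a methylene end. The new bond on the product side is Si6-C3, and the bond that is gone is Si6-C9. C9-C5 rises to a double bond, and C5-C3 drops to a single bond.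

Electronic energies in the gas phase are used throughout; one set of geometries, optimised at B3LYP-D3(BJ)/def2-SVP, serves both levels; reaction energies are differences between the reactant and the product, each at its lowest located minimum. For this step the calculation gives a reaction energy of 4.9 kcal/mol at B3LYP/def2-SVP and of 4.7 kcal/mol at B3LYP-D3(BJ)/def2-SVP; the shift is -0.2 kcal/mol. Among the 227 steps counted for this class, the median shift is -2.0 kcal/mol and eight of ten fall between -2.8 kcal/mol and -0.7 kcal/mol; this step, one of those counted, lies over that span. As to a further step of the class, its reaction energy at B3LYP/def2-SVP less 2.0 kcal/mol stands for the one at B3LYP-D3(BJ)/def2-SVP, give or take 1.3 kcal/mol (how far the span above reaches from its median); the margin tells how well the one level can stand in for the other in this class, not how accurate either is. Worked on this step, 4.9 kcal/mol less 2.0 kcal/mol makes 2.9 kcal/mol, where B3LYP-D3(BJ)/def2-SVP gives 4.7 kcal/mol; the difference, 1.8 kcal/mol, is outside the margin.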